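In `N#CC[N:4]=[N+:3]=[N-:9].C/[CH:5]=[CH:7]/C1CCCC1>>C[C@@H:5]1[N:4](CC#N)[N:3]=[N:9][C@H:7]1C1CCCC1`, N4 of the azide bears a cyanomethyl group, N9 is its unsubstituted end, and the alkene carbons C5 and C7 carry a methyl group and a cyclopentyl ring. Two bonds form, N4-C5 and N9-C7, and they close a ring of five atoms. As drawn, from left to right, this step is a 1,3-dipolar cycloaddition of an azide to an alkene.

The forecaster reasoned that a plain dialkyl alkene would offer the azide a mediocre frontier-orbital match. Substituents on both alkene carbons were expected to add cost in the approach. The forecaster thought that the cyano group would help a little by pulling density from the azide. For the overall energy change, the forecaster reasoned that trading the alkene pi bond for two strong carbon-nitrogen bonds would release energy. The weak nitrogen-nitrogen double bond in the ring should give part of that back, and the forecaster mistakenly expected the same from eclipsing of the methyl and cyclopentyl groups, which are trans on the ring and do not eclipse each other.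

For the numbers, energies are given in electronic energy at ωB97M-V/def2-TZVP//B3LYP-D3(BJ)/def2-SVP in the gas phase and a barrier is counted from the separated molecules, unless something else is named. The calculation starts from a barrier of 18.9 kcal/mol at ωB97M-V/def2-TZVP//B3LYP-D3(BJ)/def2-SVP in the gas phase, in electronic energy, above the separated molecules. The blind forecast of 25.0 kcal/mol for the barrier in electronic energy above the separated molecules at ωB97M-V/def2-TZVP//B3LYP-D3(BJ)/def2-SVP in the gas phase was 6.1 kcal/mol too high.

Zero-point energy brings the count to a barrier of 19.9 kcal/mol at ωB97M-V/def2-TZVP//B3LYP-D3(BJ)/def2-SVP in the gas phase, in electronic energy with zero-point energy, above the separated molecules. The enthalpy of activation is the enthalpy difference between the saddle point and its starting molecules, which includes thermal energy and a pressure-volume term beside the zero-point energy. Here that quantity appears as a barrier of 19.4 kcal/mol at ωB97M-V/def2-TZVP//B3LYP-D3(BJ)/def2-SVP in the gas phase, in enthalpy, above the separated molecules. Harmonic free energy then yields a barrier of 33.8 kcal/mol at ωB97M-V/def2-TZVP//B3LYP-D3(BJ)/def2-SVP in the gas phase, in free energy (harmonic, 1 atm), above the separated molecules. The treatment of low modes after Grimme yields a barrier of 34.2 kcal/mol at ωB97M-V/def2-TZVP//B3LYP-D3(BJ)/def2-SVP in the gas phase, in free energy (low modes after Grimme, 1 atm), above the separated molecules. Changing the standard state in the harmonic treatment gives a barrier of 31.9 kcal/mol at ωB97M-V/def2-TZVP//B3LYP-D3(BJ)/def2-SVP in the gas phase, in free energy (harmonic, 1 M), above the separated molecules. The same change in the Grimme treatment gives a barrier of 32.3 kcal/mol at ωB97M-V/def2-TZVP//B3LYP-D3(BJ)/def2-SVP in the gas phase, in free energy (low modes after Grimme, 1 M), above the separated molecules.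

The complex of the two partners offers a second zero for the count. From it the calculation places a barrier of 23.5 kcal/mol at ωB97M-V/def2-TZVP//B3LYP-D3(BJ)/def2-SVP in the gas phase, in electronic energy, above the complex of the two partners. The Grimme treatment from that zero comes to a barrier of 25.5 kcal/mol at ωB97M-V/def2-TZVP//B3LYP-D3(BJ)/def2-SVP in the gas phase, in free energy (low modes after Grimme, 1 atm), above the complex of the two partners. The two zeros can also be set directly against each other. Counted from the complex of the two partners the barrier in electronic energy at B3LYP-D3(BJ)/def2-SVP in the gas phase is 6.2 kcal/mol higher than counted from the separated molecules. One caution: in a basis of this size each partner borrows the other's basis functions once the two are close, which lowers the complex and the transition state by a few kcal/mol against the separated molecules (basis-set superposition).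

Now to where the step leads. The path ends with a -29.4 kcal/mol reaction energy at ωB97M-V/def2-TZVP//B3LYP-D3(BJ)/def2-SVP in the gas phase, in electronic energy, between the minima at the two ends of the path. The same minima give a -25.5 kcal/mol reaction energy at B3LYP-D3(BJ)/def2-SVP in the gas phase, in electronic energy, between the minima at the two ends of the path. The separate molecules give a -36.3 kcal/mol reaction energy at ωB97M-V/def2-TZVP//B3LYP-D3(BJ)/def2-SVP in the gas phase, in electronic energy, between the separate, relaxed molecules of the two sides. The blind forecast of -21.0 kcal/mol for the reaction energy in electronic energy between the separate, relaxed molecules of the two sides at ωB97M-V/def2-TZVP//B3LYP-D3(BJ)/def2-SVP in the gas phase was 15.3 kcal/mol too high.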